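What happens to the bonds of this ring, and what stands on each side of the step?

Start with the groups on the drawn reaction, `CC(=O)N(C)[C:9]1=[C:2](C(F)(F)F)[N:4](C)[C:3](=[O:6])[C:7]1=O>>CC(=O)N(C)[C:9](/[C:2](C(F)(F)F)=[N:4]/C)=[C:7]=O.[C-:3]#[O+:6]`: N4 carries a methyl group, and next to it stands C3, a carbonyl carbon with its oxygen O6. As drawn, from left to right, this step is a loss of carbon monoxide from a pyrrole-2,3-dione to an imidoylketene.

The one reactant, `CC(=O)N(C)[C:9]1=[C:2](C(F)(F)F)[N:4](C)[C:3](=[O:6])[C:7]1=O`, is a five-membered ring of four carbons and one nitrogen. Its carbonyl groups sit on the neighbouring atoms C3 and C7, and a double bond joins C9 and C2. A trifluoromethyl group sits on C2. On C9 sits an amide nitrogen that bears a methyl group and an acetyl group.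

The product side holds two molecules. One is carbon monoxide, `[C-:3]#[O+:6]`, made of C3 and O6 alone and drawn with a formal minus charge on carbon and a formal plus charge on oxygen. The other is the open chain `C/N=C(/C(=C=O)N(C)C(C)=O)C(F)(F)F`.

Two bonds break, N4-C3 and C3-C7, and these are the two ring bonds of C3. No pair of atoms that stood apart in the reactant is joined on the product side; what is new there is the order of bonds already drawn. N4-C2 rises to a double bond, and N4 is now an imine nitrogen. C9-C2 drops to a single bond. C7-C9 rises to a double bond, and C7 is now the ketene carbon. C3-O6 rises to a triple bond.

Both reaction energies are differences between the separate, relaxed molecules of the two sides, product side less reactant side; in this class one molecule becomes two; geometries, harmonic frequencies and energies are all computed at B3LYP-D3(BJ)/def2-SVP in the gas phase; free energies are for ideal gases at 298.15 K, each species at 1 atm. This step's reaction energy: 39.7 kcal/mol in electronic energy, 22.6 kcal/mol in free energy; the correction is -17.1 kcal/mol. By itself the entropy term is -13.9 kcal/mol: each of the two products has translation and rotation of its own, where the one reactant had a single share; zero-point energy and thermal enthalpy make up the other -3.2 kcal/mol of the correction. Across all classes, over 8,144 computed steps in which one molecule becomes two (none larger than 24 non-hydrogen atoms), the corrections have their median at -15.1 kcal/mol; -17.1 kcal/mol to -13.3 kcal/mol holds four in five; for a step whose class is not counted, that gives: electronic reaction energy less 15.1 kcal/mol, margin 2.0 kcal/mol. That margin comes from the steps counted, most of which lose a small molecule, and does not hold for every class: many steps that split a molecule take off about 18 kcal/mol. The 226 steps counted for this class have their median correction at -16.5 kcal/mol, and four in five of the corrections lie between -17.0 kcal/mol and -15.8 kcal/mol; this step's own correction lies under that range. On a further step of the class the estimate of the reaction energy in free energy is its electronic reaction energy less 16.5 kcal/mol, give or take 0.7 kcal/mol (how far that range reaches from its median); the margins told here describe the correction's spread, not the reaction energy's accuracy. This step by the coarser rule: 24.6 kcal/mol, against 22.6 kcal/mol from the calculation, a gap of 2.0 kcal/mol, inside that rule's margin of 2.0 kcal/mol. The class's rule, worked likewise: 39.7 kcal/mol less 16.5 kcal/mol gives 23.2 kcal/mol, 0.6 kcal/mol from the computed 22.6 kcal/mol, inside the class's margin of 0.7 kcal/mol; of the two the class's rule lands nearer; a step beyond the end of the class's range that lies nearer the median can still lie inside the class's margin, which is that range's longer side. With the geometries unchanged, a better level, ωB97M-V/def2-TZVP, gives this step an electronic reaction energy of +30.1 kcal/mol.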